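`COC/[C:9](C)=[S+:6]/[O-:5].COC(=O)[CH:8]=[CH2:1]>>COC[C@@:9]1(C)[S:6][O:5][C@@H:8](C(=O)OC)[CH2:1]1`

`CCC/[C:9](C)=[S+:6]/[O-:5].COC(=O)[CH:8]=[CH2:1]>>CCC[C@:9]1(C)[S:6][O:5][C@H:8](C(=O)OC)[CH2:1]1`

The pair shown is made of two reactions of a single class: from left to right as drawn, a 1,3-dipolar cycloaddition of a sulfine (a thiocarbonyl oxide) to an alkene each time.

Same in both reactions: the alkene partner, with C1 as its methylene end and C8 carrying the methoxycarbonyl group, and the sulfine core of the other partner, where C9 is double-bonded to S6 and S6 carries O5, with a formal plus charge on S6 and a formal minus on O5. The methoxymethyl member and the propyl member each start from these two separate molecules on the left-hand side. On the right-hand side of each stands one neutral molecule, a ring of five atoms running C9, S6, O5, C8, C1 and back to C9. Two bonds are new there: C9-C1 forms and O5-C8 closes the ring. No bond is lost outright: C9-S6 drops to a single bond, and C1-C8 drops to a single bond. The formal charges on S6 and O5 are gone. The one changed group is the substituent on C9: methoxymethyl in the methoxymethyl member, propyl in the propyl member. On each side it sits directly on C9, an atom whose bonds change: the sulfine carbon on the left-hand side, a ring carbon on the right-hand side.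

The same structures, those optimised in the gas phase, are used in both media; two reaction energies within 1.0 kcal/mol of each other are too close to call; otherwise the more negative one is named as the lower; neither the kind of energy nor the level changes: each number is an electronic reaction energy at B3LYP-D3(BJ)/def2-SVP; both reaction energies are defined alike: the difference between the separate, relaxed molecules of the two sides, with the left-hand side subtracted.

In the gas phase, -38.8 kcal/mol is computed as the reaction energy of the methoxymethyl member, -35.8 kcal/mol as that of the propyl member; the two differ by 3.0 kcal/mol, with the methoxymethyl member the lower.

In a conductor-like polarizable continuum model of toluene the methoxymethyl member shows a reaction energy of -36.3 kcal/mol, the propyl member one of -33.9 kcal/mol: a difference of 2.4 kcal/mol, and the methoxymethyl member lies lower.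

The difference, the propyl member's reaction energy less the methoxymethyl member's, is what a formal exchange would cost or give: the propyl member's reaction forwards together with the methoxymethyl member's backwards.

On going from the gas phase to the conductor-like model of toluene the reaction energy of the methoxymethyl member shifts by +2.5 kcal/mol, the one of the propyl member by +1.9 kcal/mol; the difference between the two changes by 0.6 kcal/mol, from +3.0 kcal/mol to +2.4 kcal/mol.

The count for this class covers 480 pairs built from 376 reactions: a reaction energy shifts by 1.8 kcal/mol in the median, a difference by 0.3 kcal/mol (sizes only); eight in ten differences change by 0.5 kcal/mol at most; ranking is possible in the gas phase for 374 pairs: in the conductor-like model of toluene the ranking comes out the same in 364, opposite in none, too close to call in 10; this pair was itself counted.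

For a pair of the class that was not counted, take the difference in the conductor-like model of toluene to be its value in the gas phase: within 0.5 kcal/mol of that value eight times out of ten; the lower member stays the lower in 364 of 374 pairs that can be ranked; single reaction energies are shifted at least twice as much, 1.8 kcal/mol against 0.3 kcal/mol in the median; the accuracy of the continuum model is not what these counts test.

Carried over unchanged, this pair's difference would be off by 0.6 kcal/mol, outside the 0.5 kcal/mol allowed; the ranking is the same both times: the methoxymethyl member lies lower in the gas phase and in the conductor-like model of toluene.

How often such an estimate holds was counted on some computed cases of the class; for further cases it may hold less often.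

The def2-SVP basis is too small for the bonds of oxidised sulfur. B3LYP-D3(BJ)/def2-SVP puts the gas-phase reaction energies too low: on the same geometries ωB97M-V/def2-TZVP gives -31.3 kcal/mol for the methoxymethyl member and -28.7 kcal/mol for the propyl member.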